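`C/[N:2]=[N+:4](\C)[N-:3]c1ccc(F)cc1.Br[C:5]#[CH:1]>>C[N:2]1[N:4](C)[N:3](c2ccc(F)cc2)[CH:1]=[C:5]1Br`

`C/[N:2]=[N+:4](\C)[N-:3]c1ccccc1.Br[C:5]#[CH:1]>>C[N:2]1[N:4](C)[N:3](c2ccccc2)[CH:1]=[C:5]1Br`

Taken from left to right as drawn, each of the two reactions is a 1,3-dipolar cycloaddition of an azimine to an alkyne.

The 4-fluorophenyl member and the phenyl member share one left-hand partner, the alkyne with bromine on C5 and hydrogen on C1. They also share the skeleton of the azimine: a chain of three nitrogens in the sequence N2, N4, N3, with one methyl group on N2 and one on N4. In that chain N2 is double-bonded to N4, N4 carries the formal positive charge and N3 the formal negative charge. The right-hand side of each reaction holds one molecule, a ring of five atoms made up of N2, N4, N3, C1 and C5, with no formal charges. Two bonds are new there: N2-C5 and N3-C1. N2-N4 drops to a single bond. C5-C1, a triple bond on the left-hand side, is a double bond on the right-hand side. The one group that is changed stands on N3 on each side: a 4-fluorophenyl group in the 4-fluorophenyl member, a phenyl group in the phenyl member. This group is bonded directly to N3, an atom that has a new bond on the right-hand side. The two groups differ at one ring position, the carbon para to the one attached to N3, which bears fluorine in the 4-fluorophenyl member and hydrogen in the phenyl member. That position lies three ring bonds from the carbon attached to N3, further off from the atoms whose bonds change.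

A difference of 1.0 kcal/mol or less is too close to call; above that, the lower reaction energy is the more negative or less positive one; the reaction energies compared are electronic ones, for the gas phase; both reaction energies are defined alike: the difference between the separate, relaxed molecules of the two sides, with the left-hand side subtracted; the same structures, those optimised at B3LYP-D3(BJ)/def2-SVP, are used at both levels. The reaction energies at B3LYP-D3(BJ)/def2-SVP are -59.9 kcal/mol (the 4-fluorophenyl member) and -71.4 kcal/mol (the phenyl member); the phenyl member's reaction energy is the lower of the two, by 11.5 kcal/mol. The 4-fluorophenyl member's reaction energy at B3LYP-D3(BJ)/def2-TZVP amounts to -52.7 kcal/mol, the phenyl member's to -62.5 kcal/mol; the two differ by 9.8 kcal/mol, with the phenyl member the lower. The phenyl member's reaction energy less the 4-fluorophenyl member's equals the energy of an exchange on paper, in which the phenyl member's reaction runs forwards and the 4-fluorophenyl member's backwards. Putting B3LYP-D3(BJ)/def2-TZVP in place of B3LYP-D3(BJ)/def2-SVP shifts the 4-fluorophenyl member's reaction energy by +7.2 kcal/mol and the phenyl member's by +8.9 kcal/mol; with its sign, the difference is -11.5 kcal/mol before and -9.8 kcal/mol after the change, 1.7 kcal/mol apart. For 590 counted pairs from 390 reactions of the class, a pair's difference changes by a median of 1.1 kcal/mol, against 9.5 kcal/mol for a reaction energy alone, both as sizes; in eight pairs out of ten the change is 1.8 kcal/mol or less; for the 463 pairs that can be ranked at B3LYP-D3(BJ)/def2-SVP, the ranking at B3LYP-D3(BJ)/def2-TZVP is the same in 425, reversed in none and too close to call in 38; the pairs counted for the class include this pair. Looking ahead to the next pair of this class, take the difference as it stands at B3LYP-D3(BJ)/def2-SVP and use that value at B3LYP-D3(BJ)/def2-TZVP: eight pairs out of ten stay within 1.8 kcal/mol; of the 463 ranked pairs the ranking survives in 425; one reaction energy alone shifts by 9.5 kcal/mol in the median, at least double the 1.1 kcal/mol of a difference; whether either level is right in itself, these counts do not say. For this pair the rule is off by 1.7 kcal/mol, a miss within the 1.8 kcal/mol that covers eight pairs in ten; the ranking is the same both times: the phenyl member lies lower at B3LYP-D3(BJ)/def2-SVP and at B3LYP-D3(BJ)/def2-TZVP.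

How often such an estimate holds was counted on some computed cases of the class; for further cases it may hold less often.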